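`FC(F)(F)[C:4]([CH:1]=[CH2:3])=[O:7].CCO[CH:8]=[CH2:2]>>CCO[C@H:8]1[CH2:3][CH:1]=[C:4](C(F)(F)F)[O:7][CH2:2]1`

`[CH2:3]=[CH:1][CH:4]=[O:7].CCO[CH:8]=[CH2:2]>>CCO[C@H:8]1[CH2:3][CH:1]=[CH:4][O:7][CH2:2]1`

The two reactions drawn here belong to one class: read from left to right, each is a hetero-Diels-Alder reaction of a heterodiene with an alkene.

What stays the same in both reactions is the alkene, ethyl vinyl ether, whose ethoxy group sits on C8 and whose methylene end is C2, and the four-atom chain of the heterodiene, running from the methylene end C3 through C1 and C4 to the carbonyl oxygen O7. Two bonds form in each reaction: C3-C8 closes between two carbon ends, and O7-C2 forms between the carbonyl oxygen and the methylene end of the alkene. No bond breaks as drawn. C3-C1 drops to a single bond, C4-O7 drops to a single bond and C8-C2 drops to a single bond, while C1-C4 rises to a double bond. The transition state of each is exo, with ethoxy as the reference group. The one change lies in the acyl group on C1. In the trifluoroacetyl member C4 bears a trifluoromethyl group, and in the formyl member C4 bears a hydrogen. C4 forms no new bond to the alkene; it stands next to O7, which does. Each product is a six-membered ring of five carbons and O7, with a double bond between C1 and C4 and the ethoxy group on C8; in the trifluoroacetyl member the trifluoromethyl group stays on C4.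

Gaps of 1.0 kcal/mol or less are left uncalled; a barrier means, for both members, the height above the separated molecules; both kinds of energy rest on the geometries computed at B3LYP-D3(BJ)/def2-SVP, and the harmonic frequencies are computed there too; the barriers are told at B3LYP-D3(BJ)/def2-SVP, in the gas phase, all of them; the free energies are for 298.15 K, each molecule taken as an ideal gas at 1 atm; at the saddle point the two molecules move as one: of two molecules' translation and rotation only one molecule's is left, and the free energy counts that loss where the electronic energy does not. In electronic energy the calculation gives 20.4 kcal/mol for the trifluoroacetyl member and 26.3 kcal/mol for the formyl member; the trifluoroacetyl member's is the lower by 5.9 kcal/mol. The trifluoroacetyl member comes to a barrier of 36.6 kcal/mol in free energy, the formyl member to one of 42.1 kcal/mol; the gap is 5.5 kcal/mol, and the lower barrier is the trifluoroacetyl member's. Going from electronic energy to free energy, the barrier of the trifluoroacetyl member moves by +16.2 kcal/mol, that of the formyl member by +15.8 kcal/mol; taken as the formyl member's barrier less the trifluoroacetyl member's, the gap is +5.9 kcal/mol in electronic energy and +5.5 kcal/mol in free energy, a move of 0.4 kcal/mol. Over 110 counted pairs, made of 138 reactions of this class, the sizes of the moves have these medians: 14.5 kcal/mol for a barrier, 0.2 kcal/mol for a gap; for eight of ten gaps the move is 0.4 kcal/mol or less; of the 65 pairs whose gap is called in electronic energy, the order is kept in free energy by 64, turned round by none and too close to call for 1; this pair is one of those counted. When a further pair of the class is taken up, carry the gap over from electronic energy to free energy unchanged and allow 0.4 kcal/mol, which covers eight cases of ten; a barrier by itself moves by 14.5 kcal/mol in the median, at least twice as far as a gap (0.2 kcal/mol); the 0.4 kcal/mol comes from the spread of the gaps' moves and holds nothing of the error of the harmonic treatment. Here the gap moves by 0.4 kcal/mol and so lies within the 0.4 kcal/mol that eight of ten keep; the trifluoroacetyl member has the lower barrier in electronic energy and in free energy alike: the order holds.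

How often such an estimate holds was counted on some computed cases of the class; for further cases it may hold less often.

B3LYP-D3(BJ)/def2-SVP puts the electronic barriers too low: on the same geometries ωB97M-V/def2-TZVP gives 28.4 kcal/mol for the trifluoroacetyl member and 33.8 kcal/mol for the formyl member.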